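`CC[N+:9](=[CH2:2])[O-:5].FC(F)(F)[N:6]=[CH2:1]>>CC[N:9]1[CH2:2][N:6](C(F)(F)F)[CH2:1][O:5]1`

`CC[N+:9](=[CH2:2])[O-:5].N#CC[N:6]=[CH2:1]>>CC[N:9]1[CH2:2][N:6](CC#N)[CH2:1][O:5]1`

Taken from left to right as drawn, the one reaction is a 1,3-dipolar cycloaddition of a nitrone to an imine and so is the other.

The nitrone on the left-hand side is the same molecule in the trifluoromethyl member and in the cyanomethyl member: an ethyl group on N9, a double bond from N9 to the methylene carbon C2, and O5 on N9, with a plus charge drawn on N9 and a minus charge on O5. Its partner on the left-hand side of each member is an imine, with a double bond between the methylene carbon C1 and N6. On the right-hand side of each member stands one molecule, a saturated ring of five atoms: N9, C2, N6, C1 and O5, in that order. The right-hand side has two bonds that the left-hand side lacks: C2-N6 forms and O5-C1 forms. The C2-N9 double bond drops to a single bond, and the N6-C1 double bond drops to a single bond. The drawn charges on N9 and O5 are gone. The one group that is changed sits on N6, on both sides of each reaction, and so directly on an atom whose bonds change. In the trifluoromethyl member, a carbon bearing three fluorines is bonded to N6. In the cyanomethyl member, a methylene carbon is bonded to N6, and the cyano group stands on that carbon, one atom away from N6.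

The reaction energies compared are electronic ones, from the single level B3LYP-D3(BJ)/def2-SVP; two reaction energies within 1.0 kcal/mol of each other are too close to call; otherwise the more negative one is named as the lower; both reaction energies are defined alike: the difference between the separate, relaxed molecules of the two sides, with the left-hand side subtracted; reactants and products keep their gas-phase structures, and the solvent model is applied to these in a single-point calculation.

Taken in the gas phase, the reaction energy is -29.0 kcal/mol in the trifluoromethyl member's case and -25.6 kcal/mol in the cyanomethyl member's: the trifluoromethyl member is lower in reaction energy by 3.4 kcal/mol.

In a conductor-like polarizable continuum model of acetonitrile, -23.9 kcal/mol is computed as the reaction energy of the trifluoromethyl member, -21.1 kcal/mol as that of the cyanomethyl member: the trifluoromethyl member is lower in reaction energy by 2.8 kcal/mol.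

Run the cyanomethyl member's reaction forwards and the trifluoromethyl member's backwards, on paper: the energy of that exchange is the cyanomethyl member's reaction energy less the trifluoromethyl member's.

The shifts from the gas phase to the conductor-like model of acetonitrile are +5.1 kcal/mol (the trifluoromethyl member) and +4.5 kcal/mol (the cyanomethyl member); the difference between the two changes by 0.6 kcal/mol, from +3.4 kcal/mol to +2.8 kcal/mol.

The count for this class covers 30 pairs built from 44 reactions: one reaction energy shifts by 4.7 kcal/mol and a pair's difference by 0.4 kcal/mol (median sizes); in eight pairs out of ten the difference changes by 0.8 kcal/mol at most; a lower member can be named in the gas phase in 23 pairs: in the conductor-like model of acetonitrile the same member is lower in 21, the other in none, and the call is too close in 2; this pair is part of that count.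

For one more pair from the class, take the difference in the conductor-like model of acetonitrile to be its value in the gas phase: within 0.8 kcal/mol of that value eight times out of ten; of the 23 ranked pairs the ranking survives in 21; for a single reaction energy the median shift is 4.7 kcal/mol, two times the difference's 0.4 kcal/mol or more; the counts compare one setting with the other and give no verdict on the continuum model.

Held against that rule, this pair's difference changes by 0.6 kcal/mol, within the rule's 0.8 kcal/mol; the ranking is the same both times: the trifluoromethyl member lies lower in the gas phase and in the conductor-like model of acetonitrile.

How often such an estimate holds was counted on some computed cases of the class; for further cases it may hold less often.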